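Notes to self, this one from the structures up. Start at the reactant end of the path, with two separate molecules and every drawn bond still as it stands in the starting materials: `C[c:11]1[n:6][cH:8][cH:3][n:5][n:1]1.COC(=O)[C:2](SC)=[CH2:4]>>COC(=O)[C@:2]1(SC)[C@@H:3]2[CH:8]=[N:6][C@@:11](C)([N:1]=[N:5]2)[CH2:4]1`. The left-hand molecule, `C[c:11]1[n:6][cH:8][cH:3][n:5][n:1]1`, is a six-membered aromatic ring with three nitrogens and three carbons. Walk round it by the labels: C11, N6, C8, C3, N5, N1, and back to C11. N1 and N5 are neighbours in the ring, and N6 stands alone between C11 and C8. C11 carries a methyl group and has a nitrogen on each side, N1 and N6. C3 carries a hydrogen and sits between N5 and C8. These two carbons face each other across the ring, in the para relationship. The right-hand molecule, `[CH2:4]=[C:2](SC)C(=O)OC`, has the double bond C4-C2. C4 is a bare methylene end with two hydrogens. C2 carries two groups, an ester group and a methylthio group, and the carbonyl carbon of the ester is attached straight to it.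

As drawn, from left to right, this step is a Diels-Alder reaction of an azine with an alkene.

Now the account of the step. Two bonds form: C11-C4 joins the methyl-bearing ring carbon to the methylene end, and C3-C2 joins the hydrogen-bearing ring carbon to the alkene carbon with the two groups. Nothing is lost outright as drawn; the rest is a reshuffling of bond orders. C4-C2 drops to a single bond. In the ring, C11-N1, N5-C3, C11-N6 and C8-C3 each drop to a single bond, while N1-N5 and N6-C8 each rise to a double bond. The product is a bicycle with C11 and C3 as bridgeheads, joined by three two-atom bridges: the nitrogen pair N1 and N5, the pair N6 and C8, and the pair C4 and C2. C11 keeps its methyl group and now has C4 as a neighbour. C3 keeps its hydrogen. C2 ends up with four non-hydrogen neighbours: the ester group, the methylthio group, C3 and C4. The transition state has the s-cis shape: the oxygen of the non-reacting carbonyl group on C2 is on the same side of its bond to C2 as the double bond C4-C2.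

Energies are electronic, at B3LYP-D3(BJ)/def2-SVP in the gas phase, counted from the complex of the two partners; how far a bond has come means the share made of its change in Wiberg bond order between the path's two ends. 25.6 kcal/mol up to the saddle point, +0.5 kcal/mol from end to end of the path. At the saddle point C11-C4 measures 1.92 Å (bond order 0.53) and C3-C2 measures 2.35 Å (bond order 0.27). 43%: so far, on the mean, the two forming bonds have come at the saddle point; over 422 steps of the class, computed alike, the median is 42%, and the middle eight tenths run from 39% to 45%: this step lies inside that span. Of these steps the half with a reaction energy of -5.7 kcal/mol or under has its saddle points at a median of 41%, the other half at 44%: in this class the bonds have come less far at the saddle points of the more downhill steps; this step is of the less downhill half. Three classes computed alike, in the order of their median reaction energies, each with that median and with the median of how far the bonds have come at its saddle points: 3,936 steps of the kind a Diels-Alder reaction: -35.1 kcal/mol, 35%; 32 steps of the kind a cycloreversion of a primary ozonide to a carbonyl oxide and a carbonyl compound: -10.1 kcal/mol, 54%; this step's own class, 422 steps: -5.7 kcal/mol, 42%. A next step of this step's class has 3 points to allow for around the class's median: eight of ten or more of its steps keep within that; less far the more downhill that next step is. With the geometries unchanged, a better level, ωB97M-V/def2-TZVP, gives this step a reaction energy of -6.6 kcal/mol. In electronic energy the step is therefore downhill, not uphill. At ωB97M-V/def2-TZVP the median reaction energy for this step's class would be about -12 kcal/mol in place of -5.7 kcal/mol. At ωB97M-V/def2-TZVP the median reaction energy for the cycloreversion of a primary ozonide to a carbonyl oxide and a carbonyl compound would be about -4 kcal/mol in place of -10.1 kcal/mol.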